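In `O=C(O)[NH:9][CH2:6][NH:3][CH:5]=O>>[NH:3]=[CH2:6].O=C(O)[NH:9][CH:5]=O`, the methylene carbon C6 stands between two nitrogen atoms, N3 and N9, and each of these nitrogens bears one hydrogen. On one side of C6, N3 carries a formyl group, whose carbon is C5; on the other side, N9 carries a carboxyl group.

What changes in this step is this: a carbon-nitrogen bond forms, two carbon-nitrogen bonds break and a carbon-nitrogen single bond becomes a double bond; the class of this step holds steps that start from one molecule, taken from a public data set and computed anew, that share one pattern of such changes with it. In the steps of one class the same bonds change and the same ones share an atom; the members have at most 10 non-hydrogen atoms.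

What is the starting molecule? It is one open chain: the carboxyl group, N9, C6, N3 and C5 stand in a row, and C5 ends the chain with a doubly bonded oxygen and a hydrogen.

Which bonds change among the labelled atoms? N3-C5 breaks and N9-C5 forms, which hands the formyl group from N3 to N9. C6-N9 breaks as well, and C6-N3 rises to a double bond. These four bonds run among N3, N9, C5 and C6, and at the saddle point those reacting atoms form a ring of four atoms.

What is new on the product side? The one molecule becomes two. C6 and N3 make up methanimine, where C6 is a methylene end doubly bonded to N3, and N3 bears one hydrogen. In the other product, N9 bears the formyl group beside the carboxyl group and one hydrogen.

Measured from the minimum at the reactant end of the path, the two barriers share one level, B3LYP-D3(BJ)/def2-SVP, which also gave geometries and harmonic frequencies; the gas counts as ideal, 1 atm, 298.15 K; in this class one molecule passes through the saddle point. The Gibbs free energy of activation is the electronic barrier plus the changes in zero-point energy and thermal enthalpy, plus the entropy term, which is minus the temperature times the change in entropy. A correction of -2.2 kcal/mol leads from this step's barrier of 71.5 kcal/mol in electronic energy to 69.3 kcal/mol in free energy. In the 156 steps counted for this class the median correction is -1.9 kcal/mol, four in five from -3.6 kcal/mol to -0.6 kcal/mol; this step's correction lies inside that range. The rule to carry over: electronic barrier less 1.9 kcal/mol gives the barrier in free energy, within 1.7 kcal/mol for at least four in five counted steps. Tried on this step: 71.5 kcal/mol with 1.9 kcal/mol taken off comes to 69.6 kcal/mol; the calculation gives 69.3 kcal/mol: 0.3 kcal/mol off, inside the margin.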